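Bonds to make and break, read off the labels in `[H]/N=[CH:8]\[CH:4]=C.C[NH:2][CH:5]=O>>[H]/N=[CH:8]\[NH:2]C.C=[CH:4][CH:5]=O`: C5-C4 and N2-C8 form, C8-C4 and N2-C5 break. A class means here the same pattern of bonds that form, break or change their order, between the same elements; its members are steps of two public data sets, computed anew.

The left-hand molecule is `[H]/N=[CH:8]\[CH:4]=C`, the imine of acrolein: an open chain of the imine nitrogen, C8, C4 and a terminal methylene, with a double bond between the nitrogen and C8 and another between C4 and the methylene. The imine nitrogen carries one hydrogen. C8 carries one hydrogen, the imine nitrogen and C4. C4 carries one hydrogen, C8 and the methylene, which makes it the inner carbon of a vinyl group. The other molecule, `C[NH:2][CH:5]=O`, is methylformamide. N2 carries a methyl group, one hydrogen and C5. C5 carries one hydrogen, a double-bonded oxygen and N2, which makes it the carbon of a formyl group. Neither reactant has a ring as drawn, and neither bears a formal charge.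

The bond C8-C4 ties the imine carbon to the vinyl group, and the bond N2-C5 ties the amide nitrogen to the formyl carbon. At the saddle point the reacting atoms C4, C5, N2 and C8 form a ring of four atoms. No hydrogen changes place, and the double bonds to the imine nitrogen, to the methylene and to oxygen stand on both sides of the arrow. New in `[H]/N=[CH:8]\[NH:2]C`, a formamidine, is the bond C8-N2: C8 now bears the methylamino group beside its imine nitrogen. New in `C=[CH:4][CH:5]=O`, acrolein, is the bond C5-C4: the formyl carbon C5 now bears the vinyl group.

Counted from the separated molecules: electronic energies, gas phase, geometries from B3LYP-D3(BJ)/def2-SVP throughout. At B3LYP/def2-SVP this step's barrier is 86.2 kcal/mol, at B3LYP-D3(BJ)/def2-SVP 79.0 kcal/mol: a move by -7.2 kcal/mol. In its class, 34 steps computed alike, the same change comes to -8.1 kcal/mol in the median and to between -9.6 kcal/mol and -6.8 kcal/mol in eight of ten: this step lies inside that span. The barrier at B3LYP/def2-SVP with the class's median added came within 1.5 kcal/mol of the barrier at B3LYP-D3(BJ)/def2-SVP in eight of ten or more of these steps: allow for as much on a next step of the class. For this step too the sum came within the allowance: 78.1 kcal/mol, 0.9 kcal/mol from its barrier at B3LYP-D3(BJ)/def2-SVP; without the median added the miss is 7.2 kcal/mol; this step is itself among the 34 steps counted.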